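In the step `O[CH2:1][CH2:9][OH:5].[H]/[N:7]=[CH:6]\NO>>ON[CH:6]([NH2:7])[CH2:1]O.[O:5]=[CH2:9]` you have two bonds to make, C1-C6 and H5-N7, and two to break, C1-C9 and O5-H5. Its class: steps of two public data sets, computed anew, in which bonds between the same elements form, break and change their order in the same pattern. What are the two molecules on the left of the arrow? One is ethane-1,2-diol, `O[CH2:1][CH2:9][OH:5]`: two methylene carbons, C1 and C9, joined to each other, each carrying one hydroxyl group. The hydroxyl group on C9 is made up of O5 and its hydrogen H5; the hydroxyl group on C1 takes no part in the bond changes. The partner is `[H]/[N:7]=[CH:6]\NO`, with a carbon-nitrogen double bond between C6 and N7. N7 carries one hydrogen. C6 carries one hydrogen and a hydroxyamino group, a nitrogen with a hydroxyl group on it.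

What has to happen at these atoms? H5 passes from O5 to N7, and C1 passes from C9 to C6. The two bonds that stay in place change their order: C9-O5 rises to a double bond, and C6-N7 drops to a single bond. Which atoms take part at the saddle point? The reacting atoms form a ring of six there: C1, C6, N7, H5, O5 and C9, in that sequence around it.

And what do you have on the right of the arrow? Two molecules. One is formaldehyde, `[O:5]=[CH2:9]`, made of C9 and O5 with its two hydrogens. The other is `ON[CH:6]([NH2:7])[CH2:1]O`, where the new C1-C6 bond joins the hydroxymethyl carbon to C6. C6 also bears one hydrogen, the hydroxyamino group and an amino group, whose nitrogen N7 now bears the former H5 beside its original hydrogen.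

Counted from the separated molecules: electronic energies, gas phase, geometries from B3LYP-D3(BJ)/def2-SVP throughout. From B3LYP/def2-SVP to B3LYP-D3(BJ)/def2-SVP this step's barrier goes from 57.0 kcal/mol to 50.0 kcal/mol: by -7.0 kcal/mol. Of its class 130 steps are computed alike: for them that move has a median of -6.7 kcal/mol, and eight of ten lie between -8.1 kcal/mol and -5.5 kcal/mol: this step lies inside that span. What to allow for on a next step of this class computed alike: 1.4 kcal/mol around the barrier at B3LYP/def2-SVP with the class's median added, as in eight of ten or more of these steps. For this step too the sum came within the allowance: 50.3 kcal/mol, 0.3 kcal/mol from its barrier at B3LYP-D3(BJ)/def2-SVP; taken as it is, the barrier at B3LYP/def2-SVP misses that at B3LYP-D3(BJ)/def2-SVP by 7.0 kcal/mol; this step is one of the 130 steps counted.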